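Which groups sit on or next to the reacting atoms of `C[N-:7][N+:6]#[C:1]C(F)(F)F.CN(C)C(=O)[C:9]#[CH:2]>>CN(C)C(=O)[c:9]1[c:1](C(F)(F)F)[n:6][n:7](C)[cH:2]1`? A methyl group stands on one end of the three-atom chain and a trifluoromethyl group on the other, while a dimethylamide group stands on one carbon of the alkyne.

As drawn, from left to right, this step is a 1,3-dipolar cycloaddition of a nitrile imine to an alkyne.

What is the first molecule, `C[N-:7][N+:6]#[C:1]C(F)(F)F`, as drawn? It is an open chain of N7, N6 and C1. N7 carries the methyl group and a formal negative charge. It is singly bonded to N6, which carries a formal positive charge. N6 is joined to C1 by a triple bond, and C1 bears the trifluoromethyl group.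

What is the second molecule, `[CH:2]#[C:9]C(=O)N(C)C`? It is a terminal alkyne. C2 carries a hydrogen, C9 is bonded to the carbonyl carbon of the dimethylamide group, and a triple bond joins C9 and C2.

Which bonds are new? Two bonds form. C1-C9 links the carbon end of the chain to the alkyne carbon that bears the amide. N7-C2 links the methylated nitrogen to the alkyne carbon that bears the hydrogen.

What becomes of the triple bonds? C1-N6 and C9-C2 are both triple as drawn on the left, and on the right each is a bond within a ring.

What does the product, `CN(C)C(=O)[c:9]1[cH:2][n:7](C)[n:6][c:1]1C(F)(F)F`, hold that is new? It holds a five-membered ring, closed by the two new bonds, and the formal charges are gone. The trifluoromethyl and amide groups now stand on neighbouring ring carbons, C1 and C9. N6, the one ring atom bare of any group, lies between C1 and N7.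

Gas phase, electronic energies, barriers from the complex of the two partners; the geometries come from B3LYP-D3(BJ)/def2-SVP. From the separated molecules this step's barrier at B3LYP-D3(BJ)/def2-SVP reads 0.0 kcal/mol; they first bind to a complex 11.9 kcal/mol below them, and from that complex the barriers here are counted. The depth of the complex is no sharp number here: in a double-zeta basis close partners borrow each other's basis functions, and that lowers both the complex and the transition state by a few kcal/mol against the separated molecules. The barrier of this step: 11.9 kcal/mol at B3LYP-D3(BJ)/def2-SVP; 13.1 kcal/mol at ωB97M-V/def2-TZVP; the move, +1.2 kcal/mol. For that change the class's median is +1.8 kcal/mol over 153 steps computed alike; eight of ten lie between +0.7 kcal/mol and +2.9 kcal/mol; this step lies inside that span. What to allow for on a next step of this class computed alike: 1.1 kcal/mol around the barrier at B3LYP-D3(BJ)/def2-SVP with the class's median added, as in eight of ten or more of these steps. For this step too the sum came within the allowance: 13.7 kcal/mol, 0.6 kcal/mol from its barrier at ωB97M-V/def2-TZVP; without the median added the miss is 1.2 kcal/mol; this step is one of the 153 steps counted.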